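Look at what sits on the reacting atoms in this reaction: `COc1cccc([C@H:1]2O[CH2:7][CH:5]=[CH:9]2)c1>>COc1cccc(-[c:1]2o[cH:7][cH:5][cH:9]2)c1.[H][H]`. The step drawn here, read from left to right, is a loss of dihydrogen from a five-membered ring (a 1,4-elimination across the ring). What do you see at C1? This ring carbon carries H1, the ring oxygen, C9 and an aryl group, a benzene ring with a methoxy group meta to the point of attachment. With four different partners, C1 is a stereocentre as drawn. And at the other end of the ring? C7 is a methylene carbon, bonded to the ring oxygen and to C5, and it holds H7 and a second hydrogen. C5 and C9 each carry one hydrogen, and they share the double bond of the reactant, `COc1cccc([C@@H:1]2[CH:9]=[CH:5][CH2:7]O2)c1`. The ring holds five atoms: C1, the oxygen, C7, C5 and C9. You are looking at a dihydrofuran with the aryl group on one of its two saturated carbons. No atom carries a formal charge.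

Which bonds change? H1-C1 breaks and C7-H7 breaks, and the two hydrogens are joined as H1-H7 forms, which gives the dihydrogen molecule, `[H][H]`. Inside the ring, C1-C9 rises to a double bond, C5-C7 rises to a double bond, and C9-C5 drops to a single bond. The methoxy group and the benzene ring take no part in these bond changes as drawn. What is left? The new ring is a furan, `COc1cccc(-[c:1]2[cH:9][cH:5][cH:7]o2)c1`: C1 now bears the aryl group and no hydrogen, and C7 bears one hydrogen.

Both barriers are electronic energies in the gas phase, counted from the reactant at its lowest located minimum, on geometries from B3LYP-D3(BJ)/def2-SVP. +1.4 kcal/mol: by so much this step's barrier moves from B3LYP-D3(BJ)/def2-SVP, 48.7 kcal/mol, to B3LYP-D3(BJ)/def2-TZVP, 50.1 kcal/mol. The class's own record, 149 steps computed alike: a median move of +0.9 kcal/mol, eight of ten from +0.3 kcal/mol to +1.7 kcal/mol: this step lies inside that span. The barrier at B3LYP-D3(BJ)/def2-SVP with the class's median added came within 0.8 kcal/mol of the barrier at B3LYP-D3(BJ)/def2-TZVP in eight of ten or more of these steps: allow for as much on a next step of the class. For this step too the sum came within the allowance: 49.6 kcal/mol, 0.5 kcal/mol from its barrier at B3LYP-D3(BJ)/def2-TZVP.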